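Five atoms make up the ring at the saddle point, and I read them off the step as drawn: `CCC/[C:5](C)=[S+:6]/[O-:4].FC(F)[C:7]#[CH:8]>>CCC[C@:5]1(C)[S:6][O:4][CH:8]=[C:7]1C(F)F`. They are C5, S6, O4, C8 and C7. I walk round them once. C5 carries a propyl chain and a methyl group, and it is doubly bonded to S6. S6 holds the formal positive charge. O4 holds the formal negative charge and sits on S6. On the other molecule, C7 carries the difluoromethyl group and is triply bonded to C8. C8 carries a hydrogen.

As drawn, from left to right, this step is a 1,3-dipolar cycloaddition of a sulfine (a thiocarbonyl oxide) to an alkyne.

Now I compare the two sides of the arrow, atom by atom. C5-C7 is a new bond. O4-C8 is a new bond. That makes two bonds that form. C5-S6 drops to a single bond. C7-C8 drops to a double bond. S6 stays bonded to both C5 and O4 in the product. The map of the bonds is done, and I commit to it.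

Three questions stay open. How high is the barrier? How much energy does the whole step release? How far do those two numbers differ from level to level?

I start where the structures come from. The saddle point and the minima on both sides were optimised at B3LYP-D3(BJ)/def2-SVP. What follows is electronic energy at B3LYP-D3(BJ)/def2-SVP in the gas phase wherever nothing else is named, with each barrier counted from the separated molecules. For the saddle point, the calculation gives a barrier in electronic energy above the separated molecules at B3LYP-D3(BJ)/def2-SVP in the gas phase that comes to 10.6 kcal/mol. For the whole step, I write down a reaction energy in electronic energy between the separate, relaxed molecules of the two sides at B3LYP-D3(BJ)/def2-SVP in the gas phase that comes to -66.0 kcal/mol.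

Those are my reference numbers. Now I keep the geometries and change the level. Each further level is a single point on them. I take them one at a time.

What does the first of these give for the saddle point? I note a barrier in electronic energy above the separated molecules at B3LYP/6-31G(d)//B3LYP-D3(BJ)/def2-SVP in the gas phase that comes to 17.8 kcal/mol. The step as a whole comes with a reaction energy in electronic energy between the separate, relaxed molecules of the two sides at B3LYP/6-31G(d)//B3LYP-D3(BJ)/def2-SVP in the gas phase that comes to -56.7 kcal/mol. Going from B3LYP-D3(BJ)/def2-SVP to B3LYP/6-31G(d)//B3LYP-D3(BJ)/def2-SVP, in electronic energy in the gas phase, raises the barrier, counted from the separated molecules, by 7.1 kcal/mol.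

On to the next one. The saddle point now carries a barrier in electronic energy above the separated molecules at ωB97M-V/def2-TZVP//B3LYP-D3(BJ)/def2-SVP in the gas phase that comes to 21.5 kcal/mol. For the step as a whole, I take down a reaction energy in electronic energy between the separate, relaxed molecules of the two sides at ωB97M-V/def2-TZVP//B3LYP-D3(BJ)/def2-SVP in the gas phase that comes to -53.3 kcal/mol. Going from B3LYP-D3(BJ)/def2-SVP to ωB97M-V/def2-TZVP//B3LYP-D3(BJ)/def2-SVP, in electronic energy in the gas phase, raises the barrier, counted from the separated molecules, by 10.9 kcal/mol.

One remains. Here the saddle point stands at a barrier in electronic energy above the separated molecules at ωB97X-D/def2-TZVP//B3LYP-D3(BJ)/def2-SVP in the gas phase that comes to 24.9 kcal/mol. The two sides of the step are separated by a reaction energy in electronic energy between the separate, relaxed molecules of the two sides at ωB97X-D/def2-TZVP//B3LYP-D3(BJ)/def2-SVP in the gas phase that comes to -50.6 kcal/mol. Going from B3LYP-D3(BJ)/def2-SVP to ωB97X-D/def2-TZVP//B3LYP-D3(BJ)/def2-SVP, in electronic energy in the gas phase, raises the barrier, counted from the separated molecules, by 14.2 kcal/mol.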